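How much of the new ring is actually in place at the top of the climb? The step as drawn is `[OH+]=[C:7]([CH:1]=[CH2:8])[C:3](c1ccoc1)=[CH2:5]>>O[C:7]1=[C:3](c2ccoc2)[CH2:5][CH2:8][CH+:1]1`. As drawn, from left to right, this step is a Nazarov cyclisation.

Start with what the drawing gives. The starting cation is a carbonyl carbon, C7, whose oxygen carries a hydrogen and the positive charge. C7 has two arms: one ends in the double bond C8-C1, the other in the double bond C3-C5, and a furan ring hangs on C3. Both C8 and C5 are methylene ends. One bond forms, C8-C5, and nothing breaks outright. In the same step, C8-C1 drops to a single bond, C3-C5 drops to a single bond, C3-C7 rises to a double bond and the bond from C7 to its oxygen drops to a single bond. The product holds a five-membered carbon ring, with a hydroxy group on its double bond and the positive charge on a ring carbon.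

Three things are open for anyone planning around this step. How close do the two methylene ends get at the saddle point? How far has the new bond come there? Does charge shift onto those two ends on the way up?

By bond order is meant the Wiberg bond order in the IAO basis, by charge the IAO charge, at B3LYP-D3(BJ)/def2-SVP. The optimised structure has C8-C5 measuring 2.31 Å at the transition state, and the ring closes with C8-C5 measuring 1.54 Å at the product end of the path. C8-C5 stands at 30% of its change in bond order at the transition state, with a C8-C5 bond order of 0.34. The two drawn double bonds stand at a C8-C1 bond order of 1.49 and a C3-C5 bond order of 1.43. The link between the carbonyl carbon and the vinyl arm has a C1-C7 bond order of 1.35.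

As for the joining ends, the calculation has C8 with a charge of -0.14 e at the reactant end of the path and C8 with a charge of -0.16 e at the transition state. At the other end it has C5 with a charge of -0.18 e at the reactant end of the path and C5 with a charge of -0.19 e at the transition state.

Where does this put the saddle point along the path? The saddle point is early, and the path runs in one stage.

Now the height of the climb. Energies are given in electronic energy at ωB97M-V/def2-TZVP//B3LYP-D3(BJ)/def2-SVP in the gas phase, unless something else is named, and a barrier is counted from the reactant at its lowest located minimum. The calculation arrives at a barrier in electronic energy above the reactant at its lowest located minimum at ωB97M-V/def2-TZVP//B3LYP-D3(BJ)/def2-SVP in the gas phase that comes to 16.2 kcal/mol.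

What does a polar medium do to that climb? Going from the gas phase to the SMD (solvation model based on density) continuum model of acetonitrile at B3LYP-D3(BJ)/def2-SVP, in electronic energy, lowers the barrier, counted from the reactant at its lowest located minimum, by 3.4 kcal/mol.

And where does the step end? It closes the ring with a -23.2 kcal/mol reaction energy in electronic energy between the separate, relaxed molecules of the two sides at ωB97M-V/def2-TZVP//B3LYP-D3(BJ)/def2-SVP in the gas phase.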